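Two bonds have to break in `O=[N+]([O-])c1ccc(-[n:1]2[n:6][n:7][c:4](-c3ccccc3)[n:8]2)cc1>>O=[N+]([O-])c1ccc([N-:1][N+:8]#[C:4]c2ccccc2)cc1.[N:6]#[N:7]`, and they are C4-N7 and N1-N6. As drawn, from left to right, this step is a loss of dinitrogen from a 2-substituted tetrazole to a nitrile imine. The starting material is a five-membered ring of four nitrogens and one carbon, and it carries two aryl groups. Round the ring, the atoms run N1, N6, N7, C4, N8. N1 holds a benzene ring, and that benzene ring has a nitro group para to N1. C4 is the one ring carbon, and it holds a plain phenyl group. N6 and N7 are neighbours in the ring and carry no substituent, and N8 sits between C4 and N1, also with no substituent. Breaking C4-N7 and N1-N6 cuts the ring in two places and releases N6 and N7 as a small molecule of their own, dinitrogen, drawn with a triple bond between those two atoms. The other product is an open chain: the nitrophenyl group on N1, then N8, then C4, then the phenyl group. Its drawing puts a negative formal charge on N1, a positive formal charge on N8 and a triple bond between N8 and C4. All barriers rest on electronic energies from B3LYP-D3(BJ)/def2-SVP; the zero of every barrier is the reactant at its lowest located minimum; every structure stays as optimised in the gas phase; a solvent model changes the energy alone. This step's barrier stands at 35.7 kcal/mol in the gas phase and at 36.1 kcal/mol in a conductor-like polarizable continuum model of toluene; that makes a shift of +0.4 kcal/mol. With 274 steps of this class counted, the median of the shifts is +1.7 kcal/mol, and +0.6 kcal/mol to +2.0 kcal/mol is the span of eight in ten; this step is one of the counted; it lies below that span. If a further step of this class is in question, the estimate of the barrier in the conductor-like model of toluene is the value in the gas phase plus 1.7 kcal/mol; that estimate has a margin of 1.1 kcal/mol (so far does the span reach from its median); what the margin covers is the shift's spread among the counted steps, not a model's error; at 1.1 kcal/mol the margin is over half of the median's 1.7 kcal/mol: the rule says which way the barrier shifts rather than how far. Carried out on this step, the rule gives 35.7 kcal/mol plus 1.7 kcal/mol, that is 37.4 kcal/mol; the calculation in the conductor-like model of toluene gives 36.1 kcal/mol, so that 1.3 kcal/mol lies between the two, outside the margin; had nothing been added, only 0.4 kcal/mol would lie between the two: this step is served better without the rule.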